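Start with the two rings as drawn, `COC(=O)[CH:9]1[CH:1]=[CH:4][CH:2]=[CH:7]1` and `N#C[CH:9]1[CH:1]=[CH:4][CH:2]=[CH:7]1`. Each is a cyclopentadiene with a single saturated ring carbon, C9. That carbon carries H9 and one other group: methoxycarbonyl in one member, cyano in the other. Nothing else differs between the two. The reaction moves H9 around the ring to C7, the neighbour of C9, as drawn here for the ester: `COC(=O)[C@H:9]1[CH:1]=[CH:4][CH:2]=[CH:7]1>>COC(=O)[C:9]1=[CH:1][CH:4]=[CH:2][CH2:7]1`. H9-C7 forms and H9-C9 breaks. C9-C1 and C4-C2 rise to double bonds, while C1-C4 and C2-C7 drop to single bonds. The varied group therefore stands right on the carbon that gives up the hydrogen.

The forecaster pictured C9 as largely flat at the transition state. A group there that can take up electron density through its pi system should then help the shift along. Both groups should help in this way, and the open point would be which helps more. The cyano group was thought to pull mainly through the single-bond framework, and that should count for less in this shift. The ester carbonyl was thought to be the stronger pi acceptor once lined up with the ring. The forecaster expected only weak contact between either group and the ring in the reactant, so the extra help from the ester should appear mainly at the transition state. The forecaster concluded that the ester-bearing ring would have the lower barrier by a small margin.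

Barriers are counted from the reactant at its lowest located minimum; unless something else is named they are given in electronic energy, in the gas phase, at ωB97M-V/def2-TZVP//B3LYP-D3(BJ)/def2-SVP. On the two barriers, the blind forecast that the methoxycarbonyl member would have the lower barrier holds: the barrier in electronic energy above the reactant at its lowest located minimum at ωB97M-V/def2-TZVP//B3LYP-D3(BJ)/def2-SVP in the gas phase for the methoxycarbonyl member, 22.5 kcal/mol, is lower than that for the cyano member, 24.7 kcal/mol. The blind forecast of 1.5 kcal/mol for the gap by which the methoxycarbonyl member would lie below the other, both barriers taken in electronic energy above the reactant at its lowest located minimum at ωB97M-V/def2-TZVP//B3LYP-D3(BJ)/def2-SVP in the gas phase, came out 0.7 kcal/mol too small, which counts as a hit. Going from one member to the other, the barrier in electronic energy above the reactant at its lowest located minimum at ωB97M-V/def2-TZVP//B3LYP-D3(BJ)/def2-SVP in the gas phase of the cyano member lies 2.2 kcal/mol above that of the methoxycarbonyl member.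

Now the moving hydrogen at each transition state. The varied group stands on C9, and the question starts with the bond that H9 is leaving there, then goes on to the bond it is making at C7. For the ester ring, H9-C7 at the transition state of the methoxycarbonyl member, 1.34 Å, is longer than H9-C9, 1.29 Å. Turning to the other ring, H9-C7 at the transition state of the cyano member, 1.34 Å, is longer than H9-C9, 1.29 Å.

Bond orders are Wiberg bond orders in the IAO basis, at B3LYP-D3(BJ)/def2-SVP. Set side by side, the two members are about the same in the H9-C7 distance, the H9-C9 distance, the share of its change in bond order that H9-C7 has made and the share of its change in bond order that H9-C9 has made, all at the transition state. As for the place of the saddle point along the path, the transition state is central in both members. At the far end of the step, with the double bonds moved around the ring, the reaction energy in electronic energy between the separate, relaxed molecules of the two sides at ωB97M-V/def2-TZVP//B3LYP-D3(BJ)/def2-SVP in the gas phase for the methoxycarbonyl member, -6.4 kcal/mol, and that for the cyano member, -6.1 kcal/mol, are about the same. For a second look at the two barriers, the barrier in electronic energy above the reactant at its lowest located minimum at B3LYP-D3(BJ)/def2-SVP in the gas phase for the cyano member, 22.7 kcal/mol, is higher than that for the methoxycarbonyl member, 21.2 kcal/mol.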